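Which bonds must be made and which broken, between which labelled atoms, in `COC(=O)[N-:1][N+:5](C)=[CH2:3].CC(=O)[C:7](C)=[CH2:2]>>COC(=O)[N:1]1[N:5](C)[CH2:3][C@:7](C)(C(C)=O)[CH2:2]1`? As drawn, from left to right, this step is a 1,3-dipolar cycloaddition of an azomethine imine to an alkene. Two bonds are to be made: C3-C7, joining the methylene carbon of the dipole to the substituted carbon of the alkene, and N1-C2, joining the negatively charged nitrogen of the dipole to the methylene end of the alkene. The double bond C3-N5 drops to a single bond, and the double bond C7-C2 drops to a single bond. The first molecule, `[CH2:3]=[N+:5](C)[N-:1]C(=O)OC`, is the dipole: N1 carries a formal negative charge and a methoxycarbonyl group, while N5 carries a formal positive charge and a methyl group. The second molecule, `[CH2:2]=[C:7](C)C(C)=O`, is the alkene: C2 bears two hydrogens, and C7 bears a methyl group and an acetyl group. The product, `COC(=O)[N:1]1[CH2:2][C@@:7](C)(C(C)=O)[CH2:3][N:5]1C`, is a single molecule with a saturated five-membered ring of N1, N5, C3, C7 and C2, a pyrazolidine. N1 and N5 bear no formal charge there. C7 is bonded to four carbons, namely C3, C2, the methyl carbon and the acetyl carbonyl carbon, and is drawn with one defined configuration. Each reaction energy is taken between the separate, relaxed molecules of the two sides; the geometries come from B3LYP-D3(BJ)/def2-SVP and stay the same at both levels; the energies are electronic, in the gas phase. From M06-2X/def2-TZVP to ωB97M-V/def2-TZVP this step's reaction energy goes from -45.9 kcal/mol to -48.9 kcal/mol, a shift of -3.0 kcal/mol. For this class (238 counted steps), the median shift is -2.9 kcal/mol, with eight of ten between -3.4 kcal/mol and -2.3 kcal/mol; this step, one of those counted, lies inside that span. For a further step in this class, the class's rule gives that step's reaction energy at ωB97M-V/def2-TZVP as the one at M06-2X/def2-TZVP less 2.9 kcal/mol, usually to within 0.6 kcal/mol, as far as that span reaches from the median; such a margin covers the move from one level to the other and says nothing of the error left at the second. On this step: -45.9 kcal/mol less 2.9 kcal/mol gives -48.8 kcal/mol; at ωB97M-V/def2-TZVP the calculation gives -48.9 kcal/mol, 0.1 kcal/mol away, inside the margin.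

How often such an estimate holds was counted on some computed cases of the class; for further cases it may hold less often.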